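Look at what sits on the reacting atoms in `c1cc(N([C@H](C(NC(C)(C)C)=O)c2cnccc2)C(=O)[CH:2]=[CH2:5])ccc1C(C)(C)C.C1C[CH:8]CCC1>>C1CC[CH:8]([CH2:5][CH:2]C(=O)N([C@H](C(=O)NC(C)(C)C)c2cccnc2)c2ccc(C(C)(C)C)cc2)CC1`. C5 is a bare methylene end. C2 carries one hydrogen and the carbonyl group, whose nitrogen bears a tert-butylphenyl ring and a carbon with a pyridine ring and a tert-butyl amide. C8 is the radical carbon of the cyclohexane ring. As drawn, the step is an addition of a carbon radical to the unsubstituted end of an alkene that bears a carbonyl group. C5-C8 forms, C5-C2 falls to a single bond, and in the product the radical sits on C2.

The forecaster reasoned that a new sigma bond in place of a pi bond should make the step clearly exothermic. It thought the transition state should come early, with the forming bond long. The cyclohexyl radical was thought to be nucleophilic and the alkene electron-poor, which should help the attack at C5. It thought nitrogen donation into the carbonyl should weaken that help only in part. The forecaster assumed that some contact between the partners would be lost before the transition state, and that loss should add to the barrier.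

Now the structures themselves. The alkene shows C5-C2 measuring 1.32 Å at the reactant end of the path. The saddle point has a C5-C8 length of 2.35 Å at the saddle beside C5-C2 measuring 1.35 Å in the transition structure. On the new bond, the forecast of 2.30 Å for C5-C8 proved 0.05 Å too short. The two bonds then appear with C5-C8 at 1.55 Å at the product end and a C5-C2 distance of 1.48 Å at the path's end.

What does the step cost? Energies are gas-phase electronic energy, measured from the complex of the two partners. The origin of energies and coordinates is OrbMol v2, which is a neural network potential. The step faces a 3.4 kcal/mol barrier. The blind forecast of 6.5 kcal/mol for the barrier was 3.1 kcal/mol too high. For the whole step the calculation yields a reaction energy of -27.2 kcal/mol between the two end minima. A single arrangement and conformer of the partners was followed, and a lower one is not ruled out. The potential was fitted to ωB97M-V in def2-TZVPD.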